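The bonds to be made in `C1CC1[N+:7](=[CH2:4])[O-:6].C/[CH:5]=[N:9]/C>>C[C@H:5]1[O:6][N:7](C2CC2)[CH2:4][N:9]1C` are C4-N9 and O6-C5. No bond is drawn as broken outright: C4-N7 drops to a single bond, and N9-C5 drops to a single bond. The nitrone `[CH2:4]=[N+:7]([O-:6])C1CC1` supplies C4, N7 and O6, with formal charges on N7 and O6, and the imine `C/[CH:5]=[N:9]/C` supplies C5 and N9. The product `C[C@H:5]1[O:6][N:7](C2CC2)[CH2:4][N:9]1C` has no formal charges; its ring of five atoms runs through C5, O6, N7, C4 and N9, with the cyclopropyl group on N7 and methyl groups on C5 and N9. As drawn, from left to right, this step is a 1,3-dipolar cycloaddition of a nitrone to an imine. At the saddle point the reacting atoms form a ring of five atoms, in the endo arrangement with methyl as the reference group.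

What, then, is the height of that saddle point? Is it one number, or does it depend on the kind of energy quoted and on the method applied to the same geometries? The level is ωB97M-V/def2-TZVP//B3LYP-D3(BJ)/def2-SVP in the gas phase and the energies are given in electronic energy, unless something else is named; a barrier is counted from the separated molecules. On this convention the step has an 18.2 kcal/mol barrier in electronic energy above the separated molecules at ωB97M-V/def2-TZVP//B3LYP-D3(BJ)/def2-SVP in the gas phase.

Now the kinds of energy, taken one at a time from that bare electronic value. With zero-point energy included, the step has a 20.2 kcal/mol barrier in electronic energy with zero-point energy above the separated molecules at ωB97M-V/def2-TZVP//B3LYP-D3(BJ)/def2-SVP in the gas phase. The enthalpy of activation is the enthalpy of the saddle point minus that of the separated molecules, and it carries thermal energy on top of the zero-point energy. For this kind of energy, the calculation places the step at a 19.4 kcal/mol barrier in enthalpy above the separated molecules at ωB97M-V/def2-TZVP//B3LYP-D3(BJ)/def2-SVP in the gas phase. Free energy comes next, and the calculation arrives at a 33.0 kcal/mol barrier in free energy (harmonic, 1 atm) above the separated molecules at ωB97M-V/def2-TZVP//B3LYP-D3(BJ)/def2-SVP in the gas phase. A different treatment of the low modes gives a 33.5 kcal/mol barrier in free energy (low modes after Grimme, 1 atm) above the separated molecules at ωB97M-V/def2-TZVP//B3LYP-D3(BJ)/def2-SVP in the gas phase. The standard state is the remaining choice. With the harmonic treatment it yields a 31.1 kcal/mol barrier in free energy (harmonic, 1 M) above the separated molecules at ωB97M-V/def2-TZVP//B3LYP-D3(BJ)/def2-SVP in the gas phase. The other treatment of the low modes yields a 31.6 kcal/mol barrier in free energy (low modes after Grimme, 1 M) above the separated molecules at ωB97M-V/def2-TZVP//B3LYP-D3(BJ)/def2-SVP in the gas phase.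

The geometries can also stay as they are while the method changes. With the saddle point and the minima on both sides kept as optimised at B3LYP-D3(BJ)/def2-SVP, the barrier in electronic energy above the separated molecules in the gas phase comes to 15.5 kcal/mol at B3LYP-D3(BJ)/def2-SVP, 17.4 kcal/mol at PBE0-D3(BJ)/def2-TZVP, 19.0 kcal/mol at ωB97X-D/6-311+G(d,p) and 18.2 kcal/mol at ωB97M-V/def2-TZVP. Taken one at a time, in electronic energy in the gas phase, the change from B3LYP-D3(BJ)/def2-SVP to PBE0-D3(BJ)/def2-TZVP//B3LYP-D3(BJ)/def2-SVP raises the barrier, counted from the separated molecules, by 1.9 kcal/mol. Likewise, in electronic energy in the gas phase, the change from B3LYP-D3(BJ)/def2-SVP to ωB97X-D/6-311+G(d,p)//B3LYP-D3(BJ)/def2-SVP raises the barrier, counted from the separated molecules, by 3.5 kcal/mol.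

Where does the step lead? The step shows a reaction energy of -14.3 kcal/mol in electronic energy between the minima at the two ends of the path at B3LYP-D3(BJ)/def2-SVP in the gas phase. It has a reaction energy of -19.4 kcal/mol in electronic energy between the minima at the two ends of the path at ωB97M-V/def2-TZVP//B3LYP-D3(BJ)/def2-SVP in the gas phase.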